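`[H]/N=[C:5](/C)[CH:6](N)[CH:1](O)[OH:9]`

C5-O9 has to form, C6-C5 has to break and C1-O9 has to break in the reaction `[H]/N=[C:5](/C)[CH:6](N)[CH:1](O)[OH:9]>>N/[CH:6]=[CH:1]/O.[H]/N=[C:5](/C)[OH:9]`. In this step a carbon-oxygen bond forms, a carbon-carbon bond breaks, a carbon-oxygen bond breaks and a carbon-carbon single bond becomes a double bond; the steps of its class, steps that start from one molecule, taken from two public data sets and computed anew, all share this pattern of bonds between the same elements. Membership goes by the changing bonds and by which of them share an atom, not by what else the molecule bears; the largest member has 10 non-hydrogen atoms. The reactant is one open-chain molecule whose backbone runs through C5, C6 and C1. C5 is an imine carbon: it carries a double bond to a nitrogen that bears one hydrogen, a methyl group and the bond to C6. C6 is the middle carbon of the three and bears an amino group and one hydrogen. C1 stands at the end of the chain with two hydroxyl groups and one hydrogen, and O9 is the oxygen of one of these hydroxyl groups. In the reactant, O9 reaches C5 only through C1 and C6. The hydroxyl group of O9 passes from C1 to C5: C1-O9 breaks and C5-O9 forms. C6-C5 breaks, and the one molecule becomes two. At the saddle point, the reacting atoms C5, C6, C1 and O9 form a ring of four atoms. In one product, C1-C6 is a new double bond, with the amino group and a hydrogen on C6, and the remaining hydroxyl group and a hydrogen on C1. In the other product, C5 now bears the hydroxyl group of O9 where it bore C6. Gas phase, electronic energies, barriers from the minimum at the reactant end of the path; the geometries come from B3LYP-D3(BJ)/def2-SVP. -2.3 kcal/mol: by so much this step's barrier moves from M06-2X/def2-TZVP, 76.8 kcal/mol, to ωB97M-V/def2-TZVP, 74.5 kcal/mol. In its class, 343 steps computed alike, the same change comes to -2.2 kcal/mol in the median and to between -3.1 kcal/mol and -0.5 kcal/mol in eight of ten: this step lies inside that span. For a next step of this class computed alike, add the class's median to its barrier at M06-2X/def2-TZVP and allow 1.7 kcal/mol either way for the barrier at ωB97M-V/def2-TZVP: in the class itself that held for eight of ten or more of the steps. This step's own barriers, 76.8 kcal/mol at M06-2X/def2-TZVP and 74.5 kcal/mol at ωB97M-V/def2-TZVP, differ by 2.3 kcal/mol; the class's median added gives a sum of 74.6 kcal/mol, 0.1 kcal/mol away: within the allowance. The 343 steps counted include this step.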